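`C/[N:5]=[CH:9]/[O:1][c:2]1ncc(Cc2ccccc2)cn1`

Exam question: for the step below, what barrier and what reaction energy does each level of theory give on the same optimised structures, and how far does each barrier lie from the value at the level where those structures were found?

Start with the atoms. O1 stands between two carbons. One is C2, a carbon of a six-membered pyrimidine ring, with a ring nitrogen on either side of it. The other is C9, which carries one hydrogen and is double-bonded to N5. N5 bears a methyl group. The benzyl group stands on the ring carbon opposite C2, and no reacting atom carries it. The reaction as drawn is `C/[N:5]=[CH:9]/[O:1][c:2]1ncc(Cc2ccccc2)cn1>>C[N:5]([CH:9]=[O:1])[c:2]1ncc(Cc2ccccc2)cn1`. As drawn, from left to right, this step is a Chapman rearrangement.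

Comparing the two sides, C2-N5 forms and C2-O1 breaks, so the ring passes from oxygen to nitrogen. O1-C9 rises to a double bond, and C9-N5 drops to a single bond. The methyl group stays on N5, and C9 keeps its hydrogen. Two questions are open. How high is the saddle point between these two structures, and what does the number come to when the energy is evaluated at other levels?

The saddle point and the minima on both sides were optimised at B3LYP-D3(BJ)/def2-SVP, and every other level below is a single point on those structures. The setting, unless another is named: electronic energy, B3LYP-D3(BJ)/def2-SVP, the gas phase, with a barrier measured from the reactant at its lowest located minimum. The calculation arrives here at a barrier of 35.0 kcal/mol at B3LYP-D3(BJ)/def2-SVP in the gas phase, in electronic energy, above the reactant at its lowest located minimum. Beside it stands a -28.1 kcal/mol reaction energy at B3LYP-D3(BJ)/def2-SVP in the gas phase, in electronic energy, between the reactant and the product, each at its lowest located minimum.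

The first single-point level to take is B3LYP/def2-SVP, which keeps the basis set of the optimisation. How high does the saddle point lie there? The answer is a barrier of 35.4 kcal/mol at B3LYP/def2-SVP//B3LYP-D3(BJ)/def2-SVP in the gas phase, in electronic energy, above the reactant at its lowest located minimum. For the two ends of the step, the calculation has a -26.7 kcal/mol reaction energy at B3LYP/def2-SVP//B3LYP-D3(BJ)/def2-SVP in the gas phase, in electronic energy, between the reactant and the product, each at its lowest located minimum. From B3LYP-D3(BJ)/def2-SVP to B3LYP/def2-SVP//B3LYP-D3(BJ)/def2-SVP the barrier, counted from the reactant at its lowest located minimum, moves by 0.4 kcal/mol: the two values count as about the same; both barriers are in electronic energy in the gas phase.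

Now the basis set changes and the method of the optimisation stays, which leads to B3LYP-D3(BJ)/def2-TZVP. The step now has a barrier of 35.7 kcal/mol at B3LYP-D3(BJ)/def2-TZVP//B3LYP-D3(BJ)/def2-SVP in the gas phase, in electronic energy, above the reactant at its lowest located minimum. Its energy balance comes out as a -25.1 kcal/mol reaction energy at B3LYP-D3(BJ)/def2-TZVP//B3LYP-D3(BJ)/def2-SVP in the gas phase, in electronic energy, between the reactant and the product, each at its lowest located minimum. From B3LYP-D3(BJ)/def2-SVP to B3LYP-D3(BJ)/def2-TZVP//B3LYP-D3(BJ)/def2-SVP the barrier, counted from the reactant at its lowest located minimum, moves by 0.7 kcal/mol: the two values count as about the same; both barriers are in electronic energy in the gas phase.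

Two levels remain. They share another density functional and differ from each other in basis set. The first is ωB97X-D/6-311+G(d,p). Here the saddle point stands at a barrier of 35.9 kcal/mol at ωB97X-D/6-311+G(d,p)//B3LYP-D3(BJ)/def2-SVP in the gas phase, in electronic energy, above the reactant at its lowest located minimum. The two minima are separated by a -26.7 kcal/mol reaction energy at ωB97X-D/6-311+G(d,p)//B3LYP-D3(BJ)/def2-SVP in the gas phase, in electronic energy, between the reactant and the product, each at its lowest located minimum. From B3LYP-D3(BJ)/def2-SVP to ωB97X-D/6-311+G(d,p)//B3LYP-D3(BJ)/def2-SVP the barrier, counted from the reactant at its lowest located minimum, moves by 0.9 kcal/mol: the two values count as about the same; both barriers are in electronic energy in the gas phase.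

The second is ωB97X-D/def2-TZVP. The single point on the saddle point yields a barrier of 36.3 kcal/mol at ωB97X-D/def2-TZVP//B3LYP-D3(BJ)/def2-SVP in the gas phase, in electronic energy, above the reactant at its lowest located minimum. For the whole step there is a -25.4 kcal/mol reaction energy at ωB97X-D/def2-TZVP//B3LYP-D3(BJ)/def2-SVP in the gas phase, in electronic energy, between the reactant and the product, each at its lowest located minimum. From B3LYP-D3(BJ)/def2-SVP to ωB97X-D/def2-TZVP//B3LYP-D3(BJ)/def2-SVP the barrier, counted from the reactant at its lowest located minimum, rises by 1.3 kcal/mol; both barriers are in electronic energy in the gas phase.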